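A: The forecaster saw the structures, the bonds that change and the question asked. It saw no number of the calculation. The reaction is `c1ccc(Oc2sc(c(/[NH+:3]=[C:9](/C)c3ccc(F)cc3)c2C(N)=O)C(OC)=O)cc1.[cH:1]1cc[nH:8][c:5]1C.c1ccc(cc1)OP(=O)(Oc1ccccc1)[O-]>>c1cc(F)ccc1[C@@:9]([C@H:1]1[C:5](=[NH+:8]C=C1)C)(C)[NH:3]c1c(C(N)=O)c(Oc2ccccc2)sc1C(OC)=O.c1ccc(cc1)OP([O-])(=O)Oc1ccccc1`. What happens here is an addition of an indole or pyrrole to an iminium ion, with a phosphate beside both.

B: Which atoms matter?

A: In the substrate, N3 carries the positive charge and a double bond to C9, and C9 bears a methyl group and a fluorophenyl ring. In the pyrrole, C1 is the ring carbon next to C5, and C5 bears the methyl group. The diphenyl phosphate stands on both sides of the arrow.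

B: What changes in the drawing?

A: One bond forms, C9-C1. N3-C9 becomes single, C1-C5 falls to a single bond, and C5-N8 rises to a double bond. In the product the positive charge sits on N8.

B: What did the forecaster make of the partners?

A: The forecaster reasoned that the fluorophenyl ring would reduce the electrophilicity of the iminium. It reasoned that the ester and amide groups on the thiophene would raise its reactivity. The forecaster judged C1 to be less nucleophilic than the free alpha position.

B: And the energy balance?

A: The forecaster thought the pyrrole ring would lose its aromatic character. It reasoned that the tight ion pair with the phosphate would favour the reactant. The step should be uphill, with a late transition state and a fairly advanced C9-C1 bond. From this it guessed one figure for the barrier and one for the length of C9-C1 in the transition structure.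

B: What is the basis of the calculation?

A: The scale is gas-phase free energy (1 atm, 298 K, low modes treated after Grimme), from the path's first minimum, unless noted; in that minimum the molecules form one complex. The origin of the geometries and energies is a neural network potential, OrbMol v2.

B: What is the barrier?

A: The calculation finds a barrier of 27.7 kcal/mol. The blind guess of 20.0 kcal/mol for the barrier turned out 7.7 kcal/mol too low. The path started from a single starting conformer.

B: And the reaction energy?

A: The step comes with a 20.9 kcal/mol reaction energy, between the two end minima, where the products remain together as an ion pair.

B: Now the bonds.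

A: The bond orders are Wiberg's, from GFN2-xTB. The saddle point shows a bond order of 0.48 for C9-C1 at the transition state, beside a bond order of 1.21 for N3-C9.

B: And inside the ring?

A: The saddle point has a bond order of 1.18 for C1-C5 and a bond order of 1.46 for C5-N8.

B: How long is C9-C1?

A: The optimised structures show C9-C1 of length 1.61 Å in the path's last minimum and C9-C1 measuring 1.98 Å at the transition state. The guess of 2.05 Å for C9-C1 lay 0.07 Å too long. The potential was fitted to ωB97M-V with def2-TZVPD. To agree with DFT on like steps, the energy of the saddle point was raised by four tenths of a kcal/mol.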